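The bonds that have to be made and broken carry atom labels in the drawn reaction, `Cl[C:10]([CH:9]=[C:7]=[O:2])=[O:6].Fc1ccc([C:3]#[CH:8])cc1>>Fc1ccc(-[c:3]2[c:7](=[O:2])[cH:9][c:10](Cl)[o:6][cH:8]2)cc1`. As drawn, from left to right, this step is a [4+2] cycloaddition of an alpha-oxoketene with an alkyne to a 4H-pyran-4-one.

On the left stand two molecules. One is a ketene: the ketene carbon C7 carries O2 and is double-bonded to C9, and C9 bears a hydrogen and an acid chloride group, whose carbon C10 carries chlorine and the doubly bonded oxygen O6. The other is a terminal alkyne: C3 and C8 are joined by a triple bond, C8 bears a hydrogen, and C3 bears a para-fluorophenyl group. On the right stands a single molecule, which holds a six-membered ring of five carbons and one oxygen.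

New on the product side are O6-C8 and C7-C3. Two bonds form, and each joins an atom of the ketene to an atom of the alkyne. No link between two atoms of the left side is gone from the right side; the remaining changes are changes of bond type. The ring runs C3, C7, C9, C10, O6, C8 and back to C3. C10-C9 rises to a double bond. O6-C10 drops to a single bond, and O6 is now the ring oxygen. C9-C7 drops to a single bond, and C7 is now the ring's carbonyl carbon, with O2 outside the ring. C8-C3, a triple bond in the alkyne, is a double bond in the product. The para-fluorophenyl group stands on a ring neighbour of the carbonyl carbon, and the chlorine stands on a ring neighbour of the ring oxygen.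

All energies are electronic energies in the gas phase; one set of geometries, optimised at B3LYP-D3(BJ)/def2-SVP, serves both levels; reaction energies are differences between the separate, relaxed molecules of the two sides. At B3LYP-D3(BJ)/def2-SVP this step's reaction energy is -49.1 kcal/mol; at B3LYP-D3(BJ)/def2-TZVP it is -41.3 kcal/mol: the reaction energy shifts by +7.8 kcal/mol. Among the 277 steps counted for this class, the median shift is +7.7 kcal/mol, with eight of ten between +7.0 kcal/mol and +8.8 kcal/mol; this step, one of those counted, lies inside that span. On a further step of the class, the class's rule gives its reaction energy at B3LYP-D3(BJ)/def2-TZVP as the one at B3LYP-D3(BJ)/def2-SVP plus 7.7 kcal/mol, allowing 1.1 kcal/mol, that span's farthest reach from its median; it is the shift's spread that the margin measures: how near either level comes to the true value is another matter. For this step the rule yields -49.1 kcal/mol plus 7.7 kcal/mol, that is -41.4 kcal/mol, against -41.3 kcal/mol at B3LYP-D3(BJ)/def2-TZVP, a gap of 0.1 kcal/mol, inside the margin.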